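`COC(=O)[N:2]=[N+:6]=[N-:4].CCC[C:7](C)=[CH2:5]`

What does one group on C7 do to the barrier of this ring closure? The propyl member is drawn as `COC(=O)[N:2]=[N+:6]=[N-:4].CCC[C:7](C)=[CH2:5]>>CCC[C@:7]1(C)[N:2](C(=O)OC)[N:6]=[N:4][CH2:5]1`. The dimethoxymethyl member is drawn as `COC(=O)[N:2]=[N+:6]=[N-:4].COC(OC)[C:7](C)=[CH2:5]>>COC(=O)[N:2]1[N:6]=[N:4][CH2:5][C@@:7]1(C)C(OC)OC`. The nitrogen partner, `COC(=O)[N:2]=[N+:6]=[N-:4]`, is the same in both, with the ester group on N2. The carbon partner is `C=C(C)CCC` in one member and `C=C(C)C(OC)OC` in the other.

Before any number, the labels need reading. N2 and N4 are the two ends of the nitrogen chain. C5 is the methylene end of the double bond, and C7 is its other carbon, carrying a methyl group and the group that varies. N2-C7 and N4-C5 form, C7-C5 and N2-N6 drop to single bonds, and a ring of five atoms closes. The varied group therefore sits directly on an atom that gains a bond.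

That leaves several things to establish. How high is the barrier in each member? Does the new bond at C7 differ between the two transition states? Does the other new bond, one atom away at C5, register the change at all? Where does each reaction end?

A barrier means nothing until its terms are fixed. The level is ωB97M-V/def2-TZVP//B3LYP-D3(BJ)/def2-SVP in the gas phase, the energies are given in electronic energy and a barrier is counted from the separated molecules, unless something else is named. With those terms settled, the comparison can be made: going from the dimethoxymethyl member to the propyl member raises the barrier in electronic energy above the separated molecules at ωB97M-V/def2-TZVP//B3LYP-D3(BJ)/def2-SVP in the gas phase by 1.2 kcal/mol, from 18.2 kcal/mol to 19.4 kcal/mol.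

A single energy gap leaves every structural question open, and the transition states have to be inspected directly. Take N2-C7, on the atom that carries the group. Any statement on the progress of a bond needs a definition: bond orders are Wiberg bond orders in the IAO basis, at B3LYP-D3(BJ)/def2-SVP. For N2-C7 and for the progress of the two new bonds, the two members are about the same in the N2-C7 distance, the mean share of their change in bond order that the two forming bonds have made and the synchronicity, all at the transition state. And where does each transition state stand on the path? The transition state is early in both members.

Now the neighbouring atom. C5 carries hydrogens and no varied group, yet it is bonded to C7. What does the calculation find for N4-C5? N4-C5 at the transition state of the propyl member, 2.14 Å, is longer than that bond at the transition state of the dimethoxymethyl member, 2.10 Å.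

How do the two new bonds compare inside each structure? N4-C5 at the transition state of the dimethoxymethyl member, 2.10 Å, is shorter than N2-C7, 2.23 Å. N2-C7 at the transition state of the propyl member, 2.25 Å, is longer than N4-C5, 2.14 Å.

What about the end of the path? Both members close to the five-membered ring as drawn, and the energies of the two sides still have to be compared. The reaction energy in electronic energy between the separate, relaxed molecules of the two sides at ωB97M-V/def2-TZVP//B3LYP-D3(BJ)/def2-SVP in the gas phase for the dimethoxymethyl member, -33.9 kcal/mol, and that for the propyl member, -33.0 kcal/mol, are about the same.

One doubt remains: does the ordering of the two barriers depend on the level used for the energies? The geometries supply a second set of barriers to check against. The barrier in electronic energy above the separated molecules at B3LYP-D3(BJ)/def2-SVP in the gas phase for the dimethoxymethyl member, 10.4 kcal/mol, is lower than that for the propyl member, 11.9 kcal/mol.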